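In the reaction as drawn, `C/[N+:8]([CH2-:6])=[CH:7]/c1ccccc1.C[C:4]#[CH:3]>>C[N:8]1[CH2:6][C:4](C)=[CH:3][C@H:7]1c1ccccc1`, a phenyl group sits on C7, a methyl group sits on N8, the atom between the two carbon ends of the ylide, and a further methyl group sits on C4 of the alkyne. As drawn, from left to right, this step is a 1,3-dipolar cycloaddition of an azomethine ylide to an alkyne. The ylide `[CH2-:6]/[N+:8](C)=[CH:7]\c1ccccc1` carries a formal negative charge on the methylene end C6 and a formal positive charge on N8, and a double bond joins N8 to C7, which also bears a hydrogen. In the alkyne `[CH:3]#[C:4]C`, propyne, C3 bears a hydrogen. Two new bonds form between the molecules: C7-C3 links the phenyl-bearing carbon to the hydrogen-bearing alkyne carbon, and C6-C4 links the methylene end to the methyl-bearing alkyne carbon. At the saddle point the reacting atoms form a ring of five atoms. C7-N8 drops to a single bond, and C3-C4, a triple bond in the alkyne, drops to a double bond. The product `C[C:4]1=[CH:3][C@@H:7](c2ccccc2)[N:8](C)[CH2:6]1` is neutral and holds a new five-membered ring, in which C7 is a stereocentre. Both barriers count from the separated molecules, at B3LYP-D3(BJ)/def2-SVP, with geometries and harmonic frequencies of that level, as ideal gases at 298.15 K and 1 atm each; in this class two molecules meet at the saddle point. To reach a free energy of activation the electronic barrier is corrected for zero-point energy, for thermal enthalpy and, through minus the temperature times its change, for entropy. For this step the calculation gives 2.2 kcal/mol in electronic energy and 14.9 kcal/mol in free energy: its correction is +12.7 kcal/mol. Taken alone the entropy term amounts to +12.1 kcal/mol; joining two freely moving molecules into one unit at the saddle point trades translation and rotation for vibration. Four in five corrections among 209 counted steps of this class fall between +11.9 kcal/mol and +15.4 kcal/mol; the median is +13.2 kcal/mol; the step told here lies inside that range. The rule to carry over: electronic barrier plus 13.2 kcal/mol gives the barrier in free energy, within 2.2 kcal/mol for at least four in five counted steps. The rule's answer for this step is 15.4 kcal/mol, the calculated barrier 14.9 kcal/mol; they part by 0.5 kcal/mol: inside the margin.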